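How do this azide and this alkene get joined, bond by bond?

Let us start at the reactant end of the path, with both molecules exactly as drawn: `COC(=O)[N:8]=[N+:4]=[N-:3].CC(C)O[CH:1]=[CH2:7]>>COC(=O)[N:8]1[N:4]=[N:3][CH2:7][C@H:1]1OC(C)C`.

As drawn, from left to right, this step is a 1,3-dipolar cycloaddition of an azide to an alkene.

Read the left side atom by atom. The azide is a chain of three nitrogens. N8 carries the ester group, N4 in the middle bears a formal positive charge, and N3 at the far end bears a formal negative charge. The alkene has two carbons joined by a double bond. C1 carries one hydrogen and the oxygen of the isopropoxy group, and C7 is the methylene end.

Now read the right side. Two bonds form: N8-C1 joins the nitrogen with the ester group to the carbon with the oxygen, and N3-C7 joins the end nitrogen to the methylene end. The atoms N8, N4, N3, C7 and C1 make up a ring of five atoms. C1-C7 drops to a single bond, and N8-N4 drops to a single bond as well. The ester group stays on N8, and the isopropoxy group stays on C1.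

The drawing gives us the atoms and the bonds. For heights and timing we turn to the calculation. In what comes, unless something else is named, barriers are counted from the complex of the two partners and given in electronic energy, in the gas phase, at B3LYP-D3(BJ)/def2-SVP. Charges are IAO charges and bond orders are Wiberg bond orders in the IAO basis.

The atoms to watch are N8 and C1 on one side, and N3 and C7 on the other. In the calculation, the point at 2% of the stretch of the path in which the bonds change has an electronic energy at B3LYP-D3(BJ)/def2-SVP in the gas phase of 7.8 kcal/mol above the complex of the two partners, with 2.61 Å for N8-C1 (bond order 0.05), 2.62 Å for N3-C7 (0.07).

Where does the transition state lie? 37% of the stretch of the path in which the bonds change lies before the transition state.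

How far have N8-C1 and N3-C7 come at that transition state? At the transition state the two forming bonds stand, on average, at 32% of their change in bond order; under 40% counts as early and over 60% as late, so it is early; the per cent of the stretch measures something else, the place on the way.

How high does it stand? The climb comes out as a barrier of 13.5 kcal/mol at B3LYP-D3(BJ)/def2-SVP in the gas phase, in electronic energy, above the complex of the two partners. Beside it stands a barrier of 19.5 kcal/mol at ωB97M-V/def2-TZVP//B3LYP-D3(BJ)/def2-SVP in the gas phase, in electronic energy, above the complex of the two partners.

Do N8-C1 and N3-C7 change together, or one after the other? Along the path N8-C1 lags behind N3-C7. In numbers, N3-C7 reaches half of its change at 41% of the stretch of the path in which the bonds change, and N8-C1 reaches half of its change at 66% of that stretch. The path has a single stage.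

Look again at N8 and C1, and at N3 and C7. Here the calculation shows that the point at 74% of the stretch of the path in which the bonds change has an electronic energy at B3LYP-D3(BJ)/def2-SVP in the gas phase of 0.6 kcal/mol above the complex of the two partners, with 1.96 Å for N8-C1 (bond order 0.56), 1.52 Å for N3-C7 (0.93).

The point at 74% of that stretch is not the path's end: its energy stands 25.2 kcal/mol above the minimum at the product end of the path. The step has a -24.6 kcal/mol reaction energy at B3LYP-D3(BJ)/def2-SVP in the gas phase, in electronic energy, between the minima at the two ends of the path.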